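The reactant end of the path holds two molecules, an azide and an alkyne, and the reaction as drawn runs `N#CC[N:6]=[N+:2]=[N-:5].COc1cccc(C[C:7]#[CH:8])c1>>COc1cccc(C[c:7]2[n:6](CC#N)[n:2][n:5][cH:8]2)c1`.

The azide is a chain of three nitrogens in the order N6, N2, N5. N2 bears the formal positive charge and N5 the formal negative charge. N6 carries a methylene group, and that methylene carries the cyano group. The other molecule is the alkyne, with its triple bond between C7 and C8. C8 is the terminal carbon and holds one hydrogen. C7 carries a methylene group that leads to a benzene ring, and the ring has a methoxy group meta to that methylene.

As drawn, from left to right, this step is a 1,3-dipolar cycloaddition of an azide to an alkyne.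

Read off the two sides, two bonds form: N6-C7 and N5-C8. Each joins an end of the azide chain to one carbon of the triple bond. The drawn product has a ring of five atoms, N6, N2, N5, C8 and C7. It carries the methylene with the cyano group on N6 and the methylene with the benzene ring on C7, and C8 keeps its hydrogen. The open matters are the distances at N6-C7 and N5-C8 along the path, the place of the transition state and its height.

The two bonds to watch are N6-C7 and N5-C8. What follows is electronic energy at B3LYP-D3(BJ)/def2-SVP in the gas phase, with each barrier counted from the complex of the two partners, wherever nothing else is named. The bond orders are of Wiberg's kind, in the IAO basis. How far apart are N6 and C7, and N5 and C8, on the way up to the transition state? At 26% of the stretch of the path in which the bonds change, the electronic energy at B3LYP-D3(BJ)/def2-SVP in the gas phase is 17.8 kcal/mol above the complex of the two partners, with N6-C7 at 2.31 Å (bond order 0.21), N5-C8 at 2.13 Å (0.29).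

The path has a single stage. Where on the stretch does the transition state lie? The transition state is reached at 29% of the stretch of the path in which the bonds change. How far have the bond changes come there? Judged by how far the bond changes have come at the transition state, 22% on average (under 40% early, over 60% late), the transition state is early; the per cent of the stretch says where it lies on the way, which is another measure.

At the transition state the reacting atoms form a ring of five atoms: N6, N2, N5, C8 and C7. How high is that saddle point? The calculation gives a barrier of 18.0 kcal/mol at B3LYP-D3(BJ)/def2-SVP in the gas phase, in electronic energy, above the complex of the two partners. Beside it stands a barrier of 23.2 kcal/mol at ωB97M-V/def2-TZVP//B3LYP-D3(BJ)/def2-SVP in the gas phase, in electronic energy, above the complex of the two partners.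

Past the saddle point the attention stays on N6-C7 and N5-C8, the pair of bonds that close the ring. How long are they near the close of the stretch? At 98% of the stretch of the path in which the bonds change, the electronic energy at B3LYP-D3(BJ)/def2-SVP in the gas phase is 53.3 kcal/mol below the complex of the two partners, with N6-C7 at 1.49 Å (bond order 1.14), N5-C8 at 1.38 Å (1.28). The path goes on beyond the point at 98% of that stretch: the energy there is still 14.8 kcal/mol above the minimum at the product end of the path. For the step the calculation finds a -68.1 kcal/mol reaction energy at B3LYP-D3(BJ)/def2-SVP in the gas phase, in electronic energy, between the minima at the two ends of the path.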